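Let us put on the board what the forecaster could see, and what not. It had the drawn structures, the list of bonds that change, the level and the medium. It had no number from any calculation.

The reactant is `C[C:1](=O)[NH:7][CH2:5]CO`, an amide whose nitrogen N7 carries a carbon C5 with the hydrogen H5 on it, and beyond C5 a hydroxymethyl group. The products are `[H]/[N:7]=[CH:5]\CO` and `C[CH:1]=O`. Setting the drawings side by side, we read off the changes. C1-H5 forms. C5-H5 breaks. N7-C1 breaks. C5-N7 rises to a double bond. The reacting atoms C1, N7, C5 and H5 make a ring of four.

Now the reasoning from the structures alone. The forecaster reasoned that a ring of four atoms should give poor orbital overlap for a hydrogen shifting between two carbons. It reasoned that such a shift coupled to a bond cleavage should be costly in itself. The forecaster argued that cleaving the amide bond would forfeit the delocalisation of the nitrogen lone pair into the carbonyl group. It thought that the hydrogen on C5 would be neither acidic nor strongly hydridic, and that the nitrogen would give only a little help through the developing double bond. The hydroxymethyl group was expected to count for little. The forecaster judged that aldehyde plus imine should lie well above the amide, so it expected a transition state looking like the products. From that it expected the breaking bond to hydrogen to be well stretched and the amide bond well extended. For the barrier it guessed a value in the range it held to be usual for unassisted eliminations of this four-atom kind from amides.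

We turn to the picture at the saddle point, geometry before energy. The calculation gives C1-H5 at 1.30 Å and C5-H5 at 1.52 Å and N7-C1 at 1.81 Å at the transition state. For the bond orders we need a convention: charges are IAO charges and bond orders are Wiberg bond orders in the IAO basis, at B3LYP-D3(BJ)/def2-SVP on the data set's geometries. With that in hand, the calculation gives C1-H5 with a bond order of 0.52 at the transition state and C5-H5 with a bond order of 0.31. Beside them stand N7-C1 with a bond order of 0.52 and C5-N7 with a bond order of 1.25. On how far each has come: C5-H5 stands at 68% of its change in bond order, and N7-C1 stands at 57% of its change in bond order. For the other pair, C1-H5 and N7-C1 are about equally far along at the transition state. Over the whole ring, the three forming and breaking bonds have made 60% of their change in bond order on average at the transition state, and the calculation gives a synchronicity of 0.94 at the transition state.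

Now we need energies, and a convention for them: what follows is electronic energy at B3LYP-D3/TZVP in the gas phase wherever nothing else is named, with each barrier counted from the reactant as the data set optimised it on its own. The energies are the RGD1 data set's own, at B3LYP-D3/TZVP; the set assigned the saddle point to this reaction with a trained classifier and reports no path followed from it at a DFT level; bond orders and charges are ours, at B3LYP-D3(BJ)/def2-SVP on the data set's geometries. For the forward step the calculation gives a 90.8 kcal/mol barrier in electronic energy at B3LYP-D3/TZVP in the gas phase (above the reactant as the data set optimised it on its own). Between the two sides it gives a reaction energy of 38.5 kcal/mol in electronic energy at B3LYP-D3/TZVP in the gas phase (between the molecules of the two sides, each as the data set optimised it on its own). For the way back it gives a reverse barrier of 52.3 kcal/mol in electronic energy at B3LYP-D3/TZVP in the gas phase (above the separate products, each as the data set optimised it on its own).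

That leaves the verdicts, item by item. On the barrier: the blind forecast of 76.0 kcal/mol for the barrier in electronic energy at B3LYP-D3/TZVP in the gas phase (above the reactant as the data set optimised it on its own) came out 14.8 kcal/mol too low. On the bond to hydrogen that breaks: the blind forecast of 1.45 Å for C5-H5 at the transition state came out 0.07 Å too short, which counts as a hit. On the amide bond: the forecast of 1.98 Å for N7-C1 came out 0.17 Å too long. On the look of the saddle point: the blind forecast that the transition state would be late holds: this is a late transition state.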